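`C/[N+:1]([CH2-:7])=[CH:3]\C.CCCC[C:6]#[CH:2]`

Five atoms make up the ring in which the bonds change: N1, C3, C6, C2 and C7. They come from two molecules, and the step as drawn is `C/[N+:1]([CH2-:7])=[CH:3]\C.CCCC[C:6]#[CH:2]>>CCCC[C:6]1=[CH:2][CH2:7][N:1](C)[C@H:3]1C`. The step drawn here, read from left to right, is a 1,3-dipolar cycloaddition of an azomethine ylide to an alkyne.

Take the left side atom by atom. The ylide is `[CH2-:7]/[N+:1](C)=[CH:3]/C`. N1 carries the formal positive charge and a methyl group. It is joined by a double bond to C3, which bears a methyl group and a hydrogen, and by a single bond to C7, a methylene end with the formal negative charge. The alkyne is `[CH:2]#[C:6]CCCC`. Its triple bond runs between C2, the end carbon with its hydrogen, and C6, which carries a straight butyl chain.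

Now the right side, `CCCC[C:6]1=[CH:2][CH2:7][N:1](C)[C@H:3]1C`. The product ring has five members, one nitrogen and four carbons, and the formal charges are gone. Two new bonds are needed to get there: C3-C6 forms, and C7-C2 forms. The butyl-bearing carbon C6 ends up bound to C3, the carbon with the methyl group, and C2 ends up bound to C7. C3-N1 drops to a single bond. C6-C2 is drawn triple on the left and double on the right, and it stays in the ring as its one double bond. C3 is drawn as a stereocentre on the right, with its methyl group and its hydrogen.

The height of the climb and the place of the transition state are open, and both come from the calculation.

Here the level is B3LYP-D3(BJ)/def2-SVP in the gas phase, energies are told in electronic energy and a barrier is measured from the complex of the two partners, save where something else is named. The charges are IAO charges and the bond orders are of Wiberg's kind, in the IAO basis.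

How high is the barrier? The calculation gives a 2.1 kcal/mol barrier above the complex of the two partners, in electronic energy at B3LYP-D3(BJ)/def2-SVP in the gas phase. Beside it stands a 3.0 kcal/mol barrier above the complex of the two partners, in electronic energy at ωB97M-V/def2-TZVP//B3LYP-D3(BJ)/def2-SVP in the gas phase.

Where does the transition state lie? The transition state lies at 22% of the stretch of the path in which the bonds change.

And how far have the bond changes come there? Judged by how far the bond changes have come at the transition state, 16% on average (under 40% early, over 60% late), the transition state is early; the per cent of the stretch says where it lies on the way, which is another measure.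

The atoms to watch now are C3 with C6 and C7 with C2. At 25% of the stretch of the path in which the bonds change, the electronic energy at B3LYP-D3(BJ)/def2-SVP in the gas phase is 2.0 kcal/mol above the complex of the two partners, with C3-C6 at 2.55 Å (bond order 0.19), C7-C2 at 2.49 Å (0.22).

Look again at C3-C6 and C7-C2. At 97% of that stretch the energy is -60.0 kcal/mol, with C3-C6 at 1.72 Å (bond order 0.90), C7-C2 at 1.60 Å (0.97).

The path goes on beyond the point at 97% of that stretch: the energy there is still 17.5 kcal/mol above the minimum at the product end of the path. The step as a whole has a reaction energy that comes to -77.5 kcal/mol between the minima at the two ends of the path, in electronic energy at B3LYP-D3(BJ)/def2-SVP in the gas phase.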